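The two reactions under discussion share one partner, `C[N:6]=[O:5]`, and differ in the diene. In one diene, `[CH2:4]=[CH:1]/[CH:8]=[CH:2]/c1cccs1`, a 2-thienyl ring is attached at C2, one terminus of the carbon chain C2, C8, C1, C4. In the other, `[CH2:4]=[CH:1][CH:8]=[CH2:2]`, the same position holds a hydrogen. The opposite terminus, C4, is a plain methylene end in both. The partner brings N6 and O5, joined to each other, with a methyl group on N6. Two bonds form: C4-N6 and C2-O5. C1-C8 rises to a double bond, while C4-C1, C8-C2 and N6-O5 each drop to a single bond. The products, `C[N:6]1[CH2:4][CH:1]=[CH:8][C@H:2](c2cccs2)[O:5]1` and `C[N:6]1[CH2:4][CH:1]=[CH:8][CH2:2][O:5]1`, each contain a six-membered ring with N6 and O5 as neighbours. The one change in structure therefore sits directly on an atom that gains a bond: C2, the carbon that receives O5. The transition state is endo in each member, and its reacting atoms form a ring of six atoms.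

The forecaster reasoned that the nitroso partner would accept electrons from the occupied frontier orbital of the diene. A conjugating 2-thienyl ring on the terminus should raise that orbital and spread its coefficient. The forecaster pictured the bond at C4 running ahead of the one at C2 and expected partial positive or radical character at C2. A thienyl ring at that carbon should pass such character into the ring. The forecaster concluded that the 2-thienyl member would have the clearly lower barrier, by a gap typical of a conjugating, donating aryl group on a diene terminus.

The level is ωB97M-V/def2-TZVP//B3LYP-D3(BJ)/def2-SVP in the gas phase and the energies are given in electronic energy, unless something else is named; a barrier is counted from the separated molecules. The blind forecast that the 2-thienyl member would have the lower barrier holds: the barrier in electronic energy above the separated molecules at ωB97M-V/def2-TZVP//B3LYP-D3(BJ)/def2-SVP in the gas phase for the 2-thienyl member, 12.3 kcal/mol, is lower than that for the hydrogen member, 13.8 kcal/mol. As to the size of the gap, the blind forecast of 3.0 kcal/mol for the gap by which the 2-thienyl member would lie below the other, both barriers taken in electronic energy above the separated molecules at ωB97M-V/def2-TZVP//B3LYP-D3(BJ)/def2-SVP in the gas phase, came out 1.5 kcal/mol too large, which counts as a hit. In the calculation, the barrier in electronic energy above the separated molecules at ωB97M-V/def2-TZVP//B3LYP-D3(BJ)/def2-SVP in the gas phase of the 2-thienyl member lies 1.5 kcal/mol below that of the hydrogen member.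

The next matter is the transition state of each member. Bond orders are Wiberg bond orders in the IAO basis and charges are IAO charges, at B3LYP-D3(BJ)/def2-SVP. The group stands on C2. The bonds to ask about are C2-O5, at that atom, and then C4-N6 at the other terminus. At the transition state of the 2-thienyl member, C2-O5 is less advanced than C4-N6, and at the transition state of the hydrogen member, C2-O5 is less advanced than C4-N6. On the position along the path, the transition state is early in both members. The two members are about the same in the mean share of their change in bond order that the two forming bonds have made, the charge on C4, the charge on N6, the charge on O5 and the synchronicity, all at the transition state. C2 itself, the atom carrying the group, sets the members apart: the charge on C2 at the transition state of the 2-thienyl member, -0.12 e, is more positive than that at the transition state of the hydrogen member, -0.27 e.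

Where the step ends is the next question, and the reaction energy in electronic energy between the separate, relaxed molecules of the two sides at ωB97M-V/def2-TZVP//B3LYP-D3(BJ)/def2-SVP in the gas phase for the hydrogen member, -35.2 kcal/mol, is lower than that for the 2-thienyl member, -32.8 kcal/mol. The level that supplied the geometries has its own pair of barriers: the barrier in electronic energy above the separated molecules at B3LYP-D3(BJ)/def2-SVP in the gas phase for the 2-thienyl member, 2.6 kcal/mol, is lower than that for the hydrogen member, 4.5 kcal/mol.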